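`CC[SiH2:6][CH2:2]/[CH:5]=[CH:7]/C`

The silicon atom Si6 of the starting allylsilane carries an ethyl group and two hydrogens, and its remaining bond runs to the methylene carbon C2. C2 is joined to C5, C5 is double-bonded to C7, and C7 bears a methyl group. The reaction as drawn is `CC[SiH2:6][CH2:2]/[CH:5]=[CH:7]/C>>CC[SiH2:6][C@H:7](C)[CH:5]=[CH2:2]`. Reading the two sides against each other, Si6-C7 forms and Si6-C2 breaks. C2-C5 rises to a double bond and C5-C7 drops to a single bond. On the product side, C7 carries silicon, the methyl group, a hydrogen and C5, which makes it a stereocentre, while C2 has become the terminal methylene of a vinyl group. The step drawn here, read from left to right, is a 1,3-silyl shift of an allylsilane.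

How high is the saddle point between these two structures? From which minimum is that height counted, and how does the number move when the energy is evaluated by other methods on the same geometries? The level is ωB97M-V/def2-TZVP//B3LYP-D3(BJ)/def2-SVP in the gas phase and the energies are given in electronic energy, unless something else is named; a barrier is counted from the reactant at its lowest located minimum. For the passage of Si6 from C2 to C7, the calculation gives a 49.9 kcal/mol barrier in electronic energy above the reactant at its lowest located minimum at ωB97M-V/def2-TZVP//B3LYP-D3(BJ)/def2-SVP in the gas phase.

The end of the path on the reactant side is a starting point of its own. The second count yields a 49.5 kcal/mol barrier in electronic energy above the minimum at the reactant end of the path at ωB97M-V/def2-TZVP//B3LYP-D3(BJ)/def2-SVP in the gas phase.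

The next question concerns the method, with the geometries held fixed. On the geometries optimised at B3LYP-D3(BJ)/def2-SVP, the saddle point's and those of the minima on both sides, the barrier in electronic energy above the reactant at its lowest located minimum in the gas phase comes to 52.4 kcal/mol at B3LYP-D3(BJ)/def2-SVP, 51.0 kcal/mol at B3LYP-D3(BJ)/def2-TZVP, 50.2 kcal/mol at M06-2X/6-31G(d), 52.9 kcal/mol at ωB97X-D/6-311+G(d,p) and 49.9 kcal/mol at ωB97M-V/def2-TZVP. Three of these values can be set directly against the value from the method used for the geometries. Going from B3LYP-D3(BJ)/def2-SVP to B3LYP-D3(BJ)/def2-TZVP//B3LYP-D3(BJ)/def2-SVP, in electronic energy in the gas phase, lowers the barrier, counted from the reactant at its lowest located minimum, by 1.4 kcal/mol. Next, going from B3LYP-D3(BJ)/def2-SVP to M06-2X/6-31G(d)//B3LYP-D3(BJ)/def2-SVP, in electronic energy in the gas phase, lowers the barrier, counted from the reactant at its lowest located minimum, by 2.2 kcal/mol. In the third comparison, going from B3LYP-D3(BJ)/def2-SVP to ωB97X-D/6-311+G(d,p)//B3LYP-D3(BJ)/def2-SVP, in electronic energy in the gas phase, moves the barrier, counted from the reactant at its lowest located minimum, by 0.5 kcal/mol, which counts as about the same.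

The step leads to the branched isomer `C=C[C@@H](C)[SiH2]CC`. The step has a reaction energy in electronic energy between the minima at the two ends of the path at ωB97M-V/def2-TZVP//B3LYP-D3(BJ)/def2-SVP in the gas phase that comes to 2.9 kcal/mol. It also has a reaction energy in electronic energy between the minima at the two ends of the path at B3LYP-D3(BJ)/def2-SVP in the gas phase that comes to 3.3 kcal/mol.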